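Question: for the fragmentation `[H]/N=[C:6]1\[CH2:8][N:9]=[C:4](C)[CH2:3]1>>C[C-:4]=[N+:9]=[CH2:8].N=[C:6]=[CH2:3]`, where along the path do the two ring bonds give way, where does the transition state lie, and how high is the barrier?

The reactant `[H]/N=[C:6]1\[CH2:8][N:9]=[C:4](C)[CH2:3]1` is a ring of five atoms as drawn. C4 bears a methyl group and is doubly bonded to N9 inside the ring. C6 carries an imine nitrogen outside the ring. C3 and C8 are methylene carbons, each with C6 as one neighbour. C3-C4 breaks and C8-C6 breaks. One product, `C[C-:4]=[N+:9]=[CH2:8]`, keeps C4, N9 and C8, with a formal negative charge on C4 and a formal positive charge on N9. The other product, `N=[C:6]=[CH2:3]`, keeps C3 and C6 with the outer nitrogen. At the transition state the reacting atoms form a ring of five atoms.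

From the structures alone, the forecaster reasoned that nothing drives the ring to open. The forecaster judged both fragments to be high in energy, so the splitting was expected to cost a lot of energy. On that reasoning the transition state should be late, and the barrier was expected to pay for the unfavourable reaction energy plus an extra for the partly broken structure. For the sequence, the forecaster pictured the reverse addition, in which the central carbon C6 of the cumulene would bind first and the terminal carbon C3 would bind last. Read backwards, C3-C4 should therefore stretch before C8-C6. The forecaster argued further that stretching C3-C4 would leave both of its carbons comfortable, whereas stretching C8-C6 first would leave the imine carbon unrelieved. The forecaster thought that both bonds would nevertheless loosen in a single event, so the path was expected to run in one stage and to contain no intermediate.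

Now the path itself, from the reactant end onward. Two conventions apply throughout: energies are given in electronic energy at B3LYP-D3(BJ)/def2-SVP in the gas phase, unless something else is named, and a barrier is counted from the minimum at the reactant end of the path; and the bond orders are of Wiberg's kind, in the IAO basis.

The things to watch are the two gaps opening on either side of the C3 and C6 unit. On the climb, at 27% of the stretch of the path in which the bonds change the electronic energy at B3LYP-D3(BJ)/def2-SVP in the gas phase is 53.2 kcal/mol above the minimum at the reactant end of the path, with C3-C4 at 2.10 Å (bond order 0.78), C8-C6 at 1.82 Å (0.82).

The next place to inspect these distances is by the top of the profile, where at 74% of that stretch the energy is 88.9 kcal/mol, with C3-C4 at 2.53 Å (bond order 0.19), C8-C6 at 2.46 Å (0.21).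

Where is the saddle point within this stretch? The transition state lies at 70% of the stretch of the path in which the bonds change. As to its position, the blind forecast that the transition state would be late holds: judged by how far the bond changes have come, the transition state is late.

How do the two breaking bonds compare there? C3-C4 and C8-C6 are about equally far along at the transition state. The midpoints of the two changes can also be located: C3-C4 is half changed at 51% of the stretch of the path in which the bonds change, and C8-C6 is half changed at 54% of that stretch. Turning to the sequence: the blind forecast that C3-C4 would change before C8-C6 along the path stays open: the calculation does not settle it. The forecast that the path would run in one stage holds: along the path the bonds change in one stage.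

Finally the height. The path's own level yields a barrier of 89.0 kcal/mol in electronic energy above the minimum at the reactant end of the path at B3LYP-D3(BJ)/def2-SVP in the gas phase. A single-point energy on the same geometries yields a barrier of 98.8 kcal/mol in electronic energy above the minimum at the reactant end of the path at ωB97M-V/def2-TZVP//B3LYP-D3(BJ)/def2-SVP in the gas phase. Concerning this height, the blind forecast of 58.0 kcal/mol for the barrier in electronic energy above the minimum at the reactant end of the path at B3LYP-D3(BJ)/def2-SVP in the gas phase came out 31.0 kcal/mol too low.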